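`N=[C:1](N)[NH2:5].C/[N:9]=[CH:8]\O`

Start with the ring: at the saddle point of this step, the four reacting atoms C1, N5, C8 and N9 form a ring of four atoms. The reaction as drawn runs `N=[C:1](N)[NH2:5].C/[N:9]=[CH:8]\O>>[H]/N=[C:1](/N)[N:9](C)[CH:8](O)[NH2:5]`. Two carbon-nitrogen bonds form, a carbon-nitrogen bond breaks and a carbon-nitrogen double bond becomes a single bond: this step and the other members of its class, steps that start from two molecules, taken from a public data set and computed anew, share this pattern of bonds. The sorting looks at the changing bonds and at which of them share an atom, at nothing beyond in the molecules; the members hold up to 10 non-hydrogen atoms. What do you have on the left? One molecule is guanidine. Its carbon C1 bears three nitrogens: an imino nitrogen joined by a double bond, an amino nitrogen, and the amino nitrogen N5, which carries two hydrogens. And its partner? That is a small open chain in which N9 carries a methyl group and stands in a double bond to C8, while C8 carries a hydroxyl group and one hydrogen. Which bonds change? C8-N5 forms, N9-C1 forms, C1-N5 breaks, and C8-N9 drops to a single bond. What does each reacting atom bear in the product? C1 holds the imino nitrogen, the amino nitrogen and N9. N9 holds the methyl group, C1 and C8. C8 holds N5, the hydroxyl group and its hydrogen. N5 is now an amino group on C8. In this class two molecules meet at the saddle point; its barriers here are measured from the separated molecules, at B3LYP-D3(BJ)/def2-SVP, gas phase, on that level's own geometries and harmonic frequencies. The energy that vibrations keep at absolute zero, the zero-point energy, differs between starting point and saddle point: that difference is added to the electronic barrier. This step has an electronic barrier of 48.4 kcal/mol; with zero-point energy it stands at 49.5 kcal/mol: a correction of +1.1 kcal/mol. Over 102 counted steps of the class: a median correction of +1.2 kcal/mol, +0.1 kcal/mol to +1.9 kcal/mol for four in five; this step's correction lies inside that range. On a further step of the class add 1.2 kcal/mol to the electronic barrier and keep a margin of 1.1 kcal/mol: that held in at least four of five counted steps. Here: 48.4 kcal/mol plus 1.2 kcal/mol makes 49.6 kcal/mol, against 49.5 kcal/mol computed: 0.1 kcal/mol apart, inside the margin.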